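`Cl[C:8]1=[CH:5][CH:1]=[CH:6]C1.O=C/[CH:7]=[CH:3]/C(F)(F)F`

Bonds to keep straight for this step: C8-C3 forms and C6-C7 forms. Those are the two new bonds between the ring compound `Cl[C:8]1=[CH:5][CH:1]=[CH:6]C1` and the enal `O=C/[CH:7]=[CH:3]/C(F)(F)F`. Inside the ring compound, C8-C5 drops to a single bond, C1-C6 drops to a single bond, and C5-C1 rises to a double bond. In the enal, C3-C7 drops to a single bond. The product is `O=C[C@H:7]1[C@@H:6]2C[C@@:8](Cl)([CH:5]=[CH:1]2)[C@@H:3]1C(F)(F)F`.

Who carries what, read off the drawings: C8 bears the chlorine, C6 is the other end of the four-carbon unit and bears a hydrogen. C3 bears the trifluoromethyl group and C7 bears the aldehyde group. The chlorine-bearing carbon therefore ends up bonded to the trifluoromethyl-bearing carbon, and C6 ends up bonded to the aldehyde-bearing carbon. A methylene group links C8 and C6 on the other side, so the product is bicyclic.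

At the saddle point the reacting atoms form a ring of six atoms, the approach is endo, and the aldehyde carbonyl group is s-cis to the C3-C7 double bond. The saddle point and the minima on both sides were optimised at B3LYP-D3(BJ)/def2-SVP in the gas phase; every other level below is a single point on those geometries.

How high is the barrier, and how much energy is set free? Convention for these notes: energies are given in electronic energy at B3LYP-D3(BJ)/def2-SVP in the gas phase, unless something else is named, and a barrier is counted from the separated molecules. The optimisation level itself yields a barrier of 6.9 kcal/mol in electronic energy above the separated molecules at B3LYP-D3(BJ)/def2-SVP in the gas phase. For the whole step it yields a -29.6 kcal/mol reaction energy in electronic energy between the separate, relaxed molecules of the two sides at B3LYP-D3(BJ)/def2-SVP in the gas phase.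

What do the other levels say about this same saddle point? Same name but lacking the D3(BJ) part comes next, with a barrier of 19.0 kcal/mol in electronic energy above the separated molecules at B3LYP/def2-SVP//B3LYP-D3(BJ)/def2-SVP in the gas phase. As a difference: set against B3LYP-D3(BJ)/def2-SVP, B3LYP/def2-SVP//B3LYP-D3(BJ)/def2-SVP raises the barrier, counted from the separated molecules, by 12.1 kcal/mol, both in electronic energy in the gas phase. The matching reaction energy is a -18.6 kcal/mol reaction energy in electronic energy between the separate, relaxed molecules of the two sides at B3LYP/def2-SVP//B3LYP-D3(BJ)/def2-SVP in the gas phase.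

Next level, same basis set: I note a barrier of 5.2 kcal/mol in electronic energy above the separated molecules at PBE0-D3(BJ)/def2-SVP//B3LYP-D3(BJ)/def2-SVP in the gas phase. As a difference: set against B3LYP-D3(BJ)/def2-SVP, PBE0-D3(BJ)/def2-SVP//B3LYP-D3(BJ)/def2-SVP lowers the barrier, counted from the separated molecules, by 1.7 kcal/mol, both in electronic energy in the gas phase. For the whole step this level has a -39.3 kcal/mol reaction energy in electronic energy between the separate, relaxed molecules of the two sides at PBE0-D3(BJ)/def2-SVP//B3LYP-D3(BJ)/def2-SVP in the gas phase.

Then the level with the other basis set, which has a barrier of 17.9 kcal/mol in electronic energy above the separated molecules at ωB97X-D/def2-TZVP//B3LYP-D3(BJ)/def2-SVP in the gas phase. Its reaction energy entry is a -27.8 kcal/mol reaction energy in electronic energy between the separate, relaxed molecules of the two sides at ωB97X-D/def2-TZVP//B3LYP-D3(BJ)/def2-SVP in the gas phase. As a difference: set against B3LYP-D3(BJ)/def2-SVP, ωB97X-D/def2-TZVP//B3LYP-D3(BJ)/def2-SVP raises the barrier, counted from the separated molecules, by 11.0 kcal/mol, both in electronic energy in the gas phase.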